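How high is the barrier of the step `c1(cccc(c1)N)C(c1c(c(C)n[c:4]([O-:2])c1N(C)C)CC)=O.[CH3:9][Br:3]>>CN(c1[c:4]([O:2][CH3:9])nc(c(c1C(=O)c1cccc(c1)N)CC)C)C.[Br-:3]`, and how long are O2-C9 and C9-Br3 at its transition state?

The forecaster could see the drawn structures, the bonds that change and what was asked; it could see no number of the calculation. What happens here is a displacement of halide from an alkyl halide by an aryloxide. In the reactants O2 carries the negative charge and is bonded to C4, a carbon of a six-membered ring that holds one nitrogen. The same ring carries a dimethylamino group beside C4, a methyl group, an ethyl group and a ketone whose other side is an aminophenyl ring. C9 is the methyl carbon of the bromomethane and is bonded to Br3. O2-C9 forms and C9-Br3 breaks. In the product O2 is bonded to C9, and bromide stands alone as an anion.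

The forecaster pictured a backside displacement at C9. The forecaster reasoned that the charge on O2 would be shared with the ring nitrogen and the ring carbons. The forecaster expected the ketone on the ring to draw further density away. The dimethylamino group next to O2 should donate a little. The distant amino group and the ethyl and methyl groups should hardly matter. Such an oxygen should behave like a somewhat stabilised phenoxide. The forecaster reasoned that this delocalised anion would need a noticeably higher central barrier than a very reactive alkoxide. Bromide should be a good leaving group. The free energy correction for a tight transition state should add a little to the electronic figure. The forecaster reasoned that a weak nucleophile would give a transition state moderately late in bromide departure. It guessed a value for the barrier and a length for each of O2-C9 and C9-Br3.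

Both energies and geometries were taken from OrbMol v2 (a neural network potential). Barriers start from the partners' complex, in gas-phase free energy (298 K, 1 atm, Grimme's treatment of low modes), unless said otherwise. For this step the computation shows a 13.4 kcal/mol barrier. The blind forecast of 14.0 kcal/mol for the barrier ended up 0.6 kcal/mol too high. The barrier rests on one initial conformer.

Next comes the electronic picture of the saddle point. GFN2-xTB yielded the Wiberg bond orders and the charges. The substrate has given up charge at the transition state, and the bromomethane has taken up charge at the saddle point. The saddle point shows an O2-C9 bond order of 0.34 at the saddle, a C9-Br3 bond order of 0.56 and a C4-O2 bond order of 1.36.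

Now the two drawn bonds, the one to bromine for a start. The reactant has C9-Br3 measuring 1.97 Å at the reactant end of the path, and the saddle point has C9-Br3 of length 2.38 Å at the saddle point. The guess of 2.36 Å for C9-Br3 lay 0.02 Å too short.

On the oxygen side, the product has O2-C9 at 1.45 Å at the product end of the path, and the saddle point has O2-C9 at 2.02 Å at the transition state. The forecast of 2.00 Å for O2-C9 was 0.02 Å too short. The potential was fitted to ωB97M-V in def2-TZVPD.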